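`CS[C:2](=[S:6])[O:5][c:3]1ccccc1>>CS[C:2]([S:6][c:3]1ccccc1)=[O:5]`

`COc1cc[c:3]([O:5][C:2](SC)=[S:6])cc1>>COc1cc[c:3]([S:6][C:2](SC)=[O:5])cc1`

As drawn, from left to right, either reaction is a 1,3 shift of an aryl group from oxygen to sulfur in O-aryl thiono compounds.

The reacting core is the same in both reactions. C2 carries three heteroatoms: a sulfur atom bearing a methyl group, S6 joined by a double bond, and O5 joined by a single bond. O5 links C2 to C3, a carbon of a benzene ring. In the hydrogen member the ring is a plain phenyl group. In the methoxy member the ring bears one methoxy group. In both members C3-S6 forms and C3-O5 breaks, so the ring passes from oxygen to sulfur. O5-C2 rises to a double bond and C2-S6 drops to a single bond. The one change from member to member lies at the ring position para to C3, straight across the ring: a hydrogen atom in the hydrogen member, the methoxy group in the methoxy member. That position stands three ring bonds from C3, further off than any atom next to a reacting atom, and it gains or loses no bond. Each product has a carbonyl group at C2, with O5 as its oxygen, and two sulfur atoms on C2: one bearing the methyl group, and S6 bearing the ring.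

No structure is optimised anew in the solvent model: the geometries are the gas-phase ones; every barrier below is an electronic energy at B3LYP-D3(BJ)/def2-SVP; both members' barriers are counted from the reactant at its lowest located minimum; gaps of 1.0 kcal/mol or less are left uncalled.

In the gas phase the calculation gives 40.4 kcal/mol for the hydrogen member and 42.2 kcal/mol for the methoxy member; between the two lies a gap of 1.8 kcal/mol, the hydrogen member being the lower.

The hydrogen member comes to a barrier of 40.9 kcal/mol in a conductor-like polarizable continuum model of toluene, the methoxy member to one of 42.7 kcal/mol, a gap of 1.8 kcal/mol with the hydrogen member as the lower.

Set against the gas phase, the conductor-like model of toluene moves the hydrogen member's barrier by +0.5 kcal/mol and the methoxy member's by +0.5 kcal/mol; the gap, the methoxy member's barrier less the hydrogen member's, stays at +1.8 kcal/mol: unchanged to the tenth.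

Among 43 counted pairs that 48 reactions of the class form, by size, the median move is 0.1 kcal/mol for a barrier and 0.1 kcal/mol for a gap, and eight gaps of ten move by 0.2 kcal/mol or less; 13 of the pairs have a gap that is called in the gas phase: in the conductor-like model of toluene the order is kept in 13 of these, turned round in none and too close to call in none; this pair is among those counted.

With a further pair of the class in view, take the gap in the gas phase as the estimate of the gap in the conductor-like model of toluene, usually to within 0.2 kcal/mol; a barrier's own median move, 0.1 kcal/mol, does not exceed a gap's 0.1 kcal/mol; the 0.2 kcal/mol comes from the spread of the gaps' moves and says nothing of the error of the continuum model.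

This pair's gap moves by 0.0 kcal/mol, within the allowance of 0.2 kcal/mol; the hydrogen member has the lower barrier in the gas phase and in the conductor-like model of toluene alike: the order holds.

How often such an estimate holds was counted on some computed cases of the class; for further cases it may hold less often.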